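The hydrogen member: `O=[C:7]=[CH2:3].C1C[CH:1]=[CH:6]O1>>O=[C:7]1[CH2:3][C@H:6]2OCC[C@@H:1]12`

The methoxy member: `CO[CH:3]=[C:7]=O.C1C[CH:1]=[CH:6]O1>>CO[C@H:3]1[C:7](=O)[C@@H:1]2CCO[C@H:6]12`

Taken from left to right as drawn, the one reaction is a [2+2] cycloaddition of a ketene with an alkene to a cyclobutanone and so is the other.

The hydrogen member and the methoxy member share one left-hand molecule, a five-membered ring of four carbons and one oxygen with a single carbon-carbon double bond in it. That double bond joins C1 and C6, and C6 is the ring carbon bonded to the ring oxygen. Its partner on the left is a ketene in each case, with C7 bonded to the carbonyl oxygen and doubly bonded to C3. On the right of each reaction stands one molecule: a cyclobutanone fused to the five-membered oxygen ring. The right-hand side has two bonds that the left-hand side has not: C3-C6 and C7-C1 are new in both members. C3-C7 drops to a single bond, and C1-C6 drops to a single bond. The ketone ring runs C7, C3, C6, C1 and back to C7. The one group that changes is on C3. In the hydrogen member C3 carries two hydrogens on each side. In the methoxy member a methoxy group takes the place of one of those hydrogens, bonded through its oxygen to C3 on both sides. That places the group on an atom whose bonds change, with C7 next door on both sides and C6 next door on the right.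

Neither kind of energy has structures of its own: structures and harmonic frequencies are those of B3LYP-D3(BJ)/def2-SVP; the level B3LYP-D3(BJ)/def2-SVP and the gas phase are common to the four reaction energies; for both members the reaction energy is taken between the separate, relaxed molecules of the two sides, right-hand side less left-hand side; reaction energies are ranked with their signs, the more negative being the lower, and not ranked at 1.0 kcal/mol or less apart; in the free energies the temperature is 298.15 K and each molecule is an ideal gas at 1 atm; where two molecules become one, the free motion of two is traded for vibration in one, and the entropy so lost puts the reaction energy in free energy above the electronic one.

In electronic energy the hydrogen member shows a reaction energy of -26.0 kcal/mol, the methoxy member one of -35.8 kcal/mol; the methoxy member's reaction energy is the lower of the two, by 9.8 kcal/mol.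

The hydrogen member has a reaction energy of -9.2 kcal/mol in free energy, the methoxy member one of -18.4 kcal/mol; the methoxy member's reaction energy is the lower of the two, by 9.2 kcal/mol.

The difference, the methoxy member's reaction energy less the hydrogen member's, is what a formal exchange would cost or give: the methoxy member's reaction forwards together with the hydrogen member's backwards.

As the kind of energy changes, the hydrogen member's reaction energy shifts by +16.8 kcal/mol, the methoxy member's by +17.4 kcal/mol: the difference goes from -9.8 kcal/mol to -9.2 kcal/mol, a change of 0.6 kcal/mol.

Within the class (45 counted pairs from 58 reactions), 0.4 kcal/mol is the median size of a difference's change, 17.1 kcal/mol that of a reaction energy's shift; in eight pairs out of ten the change is 0.6 kcal/mol or less; a lower member can be named in electronic energy in 39 pairs: in free energy the same member is lower in 38, the other in none, and the call is too close in 1; this pair was itself counted.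

For a pair of the class that was not counted, take the difference in free energy to be its value in electronic energy: within 0.6 kcal/mol of that value eight times out of ten; the lower member stays the lower in 38 of 39 pairs that can be ranked; the 0.4 kcal/mol of a difference compares with 17.1 kcal/mol for a reaction energy on its own: at least double; agreement between the two settings is counted; the accuracy of the harmonic treatment is a separate matter.

Carried over unchanged, this pair's difference would be off by 0.6 kcal/mol, within the 0.6 kcal/mol allowed; the ranking is the same both times: the methoxy member lies lower in electronic energy and in free energy.

How often such an estimate holds was counted on some computed cases of the class; for further cases it may hold less often.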